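Read as drawn, the azomethine ylide `C/[N+:5]([CH2-:2])=[CH:9]/C` carries a methyl group on N5 and a methyl group on C9, while C2 is a methylene end with the formal negative charge and N5 bears the formal positive charge. The alkene `CC(=O)O[CH:8]=[CH2:4]` carries an acetoxy group on C8, attached through the ester's single-bonded oxygen, and C4 is a methylene end. The product side is the single molecule `CC(=O)O[C@H:8]1[CH2:2][N:5](C)[C@H:9](C)[CH2:4]1`, a pyrrolidine.

The step drawn here, read from left to right, is a 1,3-dipolar cycloaddition of an azomethine ylide to an alkene.

The ylide supplies the three ring atoms C2, N5 and C9, and the alkene supplies the two ring atoms C4 and C8. On the product side, C9-C4 is a new bond and C2-C8 is a new bond. C9-N5 drops to a single bond, and C4-C8 drops to a single bond. The formal charges of the ylide are gone, and N5 is a neutral amine nitrogen with three carbon neighbours. The new ring has five atoms, in the sequence C8, C2, N5, C9, C4. In the drawing, C8 and C9 are stereocentres, each with one hydrogen: C8 bears the acetoxy group and C9 bears a methyl group.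

All energies are electronic energies in the gas phase; each reaction energy is taken between the separate, relaxed molecules of the two sides; the geometries come from B3LYP-D3(BJ)/def2-SVP and stay the same at both levels. From B3LYP-D3(BJ)/def2-SVP to ωB97M-V/def2-TZVP this step's reaction energy goes from -68.0 kcal/mol to -73.6 kcal/mol: the reaction energy shifts by -5.6 kcal/mol. In this class, with 449 steps counted, the shift has a median of -6.9 kcal/mol, eight of ten from -8.5 kcal/mol to -5.0 kcal/mol; this step is among those counted and lies inside that span. With a further step of this class in hand, the class's rule gives that step's reaction energy at ωB97M-V/def2-TZVP as the one at B3LYP-D3(BJ)/def2-SVP less 6.9 kcal/mol; 1.9 kcal/mol is the margin, as far as that span reaches from the median; what the margin covers is the shift's spread among the counted steps, not the error of either level. For this step the rule yields -68.0 kcal/mol less 6.9 kcal/mol, that is -74.9 kcal/mol; at ωB97M-V/def2-TZVP the calculation gives -73.6 kcal/mol, a gap of 1.3 kcal/mol, inside the margin.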